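In `CO[C@@H:7]1[CH2:6][CH:3]=[N:4]1>>CO/[CH:7]=[N:4]/[CH:3]=[CH2:6]`, what has to happen to the bonds C6-C7, C6-C3, N4-C7 and C3-N4, and how high is the barrier to it?

The step drawn here, read from left to right, is a four-electron ring opening of a 1-azetine.

Let us go through those bonds one at a time. C6-C7 is the one bond that breaks: it is a single bond of the ring in the reactant, and the two carbons share no bond in the product. No bond forms between atoms that were apart. The other three changes all lie on bonds that are already there. C6-C3 is a single bond in the reactant and rises to a double bond. N4-C7 is also a single bond in the reactant and rises to a double bond. C3-N4 is the double bond of the reactant and drops to a single bond.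

Now look at what sits on these atoms in the reactant. C7, C6, C3 and N4 make up a four-membered ring. C7 bears a methoxy group, joined through its oxygen, and one hydrogen, and it is the one stereocentre drawn. C6 is a methylene group lying between C7 and C3. C3 bears one hydrogen, and N4 bears neither hydrogen nor substituent.

The product is an open chain in which a double bond joins N4 to C7 and a second double bond joins C6 to C3. C7 now bears the methoxy group and its hydrogen on a double bond, with the methoxy group and C3 on opposite sides of N4-C7 as drawn, and C6 is a terminal methylene group.

Barriers from the reactant at its lowest located minimum, in electronic energy, in the gas phase, on geometries optimised at B3LYP-D3(BJ)/def2-SVP.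

This step's barrier is 21.6 kcal/mol at B3LYP-D3(BJ)/def2-SVP and 20.9 kcal/mol at B3LYP-D3(BJ)/def2-TZVP: it moves by -0.7 kcal/mol.

Of its class 328 steps are computed alike: for them that move has a median of -1.3 kcal/mol, and eight of ten lie between -1.7 kcal/mol and -0.7 kcal/mol: this step lies at the upper edge of that span.

In eight of ten or more of these steps the class's median, added to the barrier at B3LYP-D3(BJ)/def2-SVP, gave the barrier at B3LYP-D3(BJ)/def2-TZVP to within 0.6 kcal/mol: on a next step of the class computed alike allow for that much.

This step's own sum, 20.3 kcal/mol, misses its barrier at B3LYP-D3(BJ)/def2-TZVP by 0.6 kcal/mol: within the allowance.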